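Two bonds have to be made in `Br[c:4]1[cH:7][cH:5]o[cH:9]1.CCC(=O)/[CH:3]=[CH:1]\C>>CCC(=O)[C@H:3]1[C@@H:9]2O[C@@H:5]([CH:7]=[C:4]2Br)[C@H:1]1C`, C5-C1 and C9-C3, and none is drawn as broken outright. What else has to change in the drawing? C1-C3 drops to a single bond. C5-C7 drops to a single bond, C4-C9 drops to a single bond, and C7-C4 rises to a double bond. The ring oxygen stays bonded to C5 and C9, so it ends up as a bridge across a new six-membered carbon ring, with the bromine still on C4. The step drawn here, read from left to right, is a Diels-Alder reaction. The saddle point is endo, with the propanoyl group as reference, and has that group's carbonyl s-cis to the reacting C1-C3 double bond, and its reacting atoms form a ring of six atoms.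

What is still open? How high is the barrier, and what exactly is meant by that word? Does one number serve, or does each kind of energy bring its own? A number needs a convention before it can be weighed: unless something else is named, an energy here is an electronic energy at ωB97M-V/def2-TZVP on geometries from B3LYP-D3(BJ)/def2-SVP in the gas phase and a barrier is counted from the separated molecules. On that footing the step has an 18.8 kcal/mol barrier in electronic energy above the separated molecules at ωB97M-V/def2-TZVP//B3LYP-D3(BJ)/def2-SVP in the gas phase.

What happens to that figure once zero-point vibrations are counted? The step then has a 20.2 kcal/mol barrier in electronic energy with zero-point energy above the separated molecules at ωB97M-V/def2-TZVP//B3LYP-D3(BJ)/def2-SVP in the gas phase. And in enthalpy? Here the step shows a 19.6 kcal/mol barrier in enthalpy above the separated molecules at ωB97M-V/def2-TZVP//B3LYP-D3(BJ)/def2-SVP in the gas phase.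

The free energy of activation is the difference in Gibbs free energy between the saddle point and the separated molecules at a given temperature and standard state. The harmonic treatment assigns the step a 34.1 kcal/mol barrier in free energy (harmonic, 1 atm) above the separated molecules at ωB97M-V/def2-TZVP//B3LYP-D3(BJ)/def2-SVP in the gas phase. Does the handling of the low modes matter? With those modes treated after Grimme, the step has a 34.7 kcal/mol barrier in free energy (low modes after Grimme, 1 atm) above the separated molecules at ωB97M-V/def2-TZVP//B3LYP-D3(BJ)/def2-SVP in the gas phase. What, then, of the standard state? The harmonic treatment at the molar standard yields a 32.2 kcal/mol barrier in free energy (harmonic, 1 M) above the separated molecules at ωB97M-V/def2-TZVP//B3LYP-D3(BJ)/def2-SVP in the gas phase. The Grimme treatment at that standard yields a 32.8 kcal/mol barrier in free energy (low modes after Grimme, 1 M) above the separated molecules at ωB97M-V/def2-TZVP//B3LYP-D3(BJ)/def2-SVP in the gas phase.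

Where does the step lead? The path ends with a -8.0 kcal/mol reaction energy in electronic energy between the minima at the two ends of the path at ωB97M-V/def2-TZVP//B3LYP-D3(BJ)/def2-SVP in the gas phase. The geometry method shows a -1.7 kcal/mol reaction energy in electronic energy between the minima at the two ends of the path at B3LYP-D3(BJ)/def2-SVP in the gas phase.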